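I read the two drawings side by side. The hydrogen member is `[OH:4][NH:7][CH2:1][NH2:8]` and gives `[OH:4][CH2:1][NH:7][NH2:8]`. The amino member is `N[O:4][NH:7][CH2:1][NH2:8]` and gives `N[O:4][CH2:1][NH:7][NH2:8]`. The skeleton is one chain in both: O4 on N7, N7 on C1, C1 on N8. What differs is the group on O4, a hydrogen in one and an amino group in the other. I commit to that.

Where does the group sit? O4 is a reacting atom. N7-O4 breaks and C1-O4 forms, and O4 is part of both. The other pair is N7-N8, which forms, and C1-N8, which breaks. Two bonds form and two break. The reacting atoms make a ring of four atoms at the transition state. In the product O4 and N8 have exchanged their places on C1 and N7.

My questions. How high is the barrier in each member? What charge does O4 carry at the saddle point? Which distances respond to the group on O4?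

I need the conventions: energies are given in electronic energy at B3LYP-D3/TZVP in the gas phase, unless something else is named, and a barrier is counted from the reactant as the data set optimised it on its own. The energies are the RGD1 data set's own, at B3LYP-D3/TZVP; the set assigned each saddle point to its reaction with a trained classifier and reports no path followed from any of them at a DFT level; bond orders and charges are ours, at B3LYP-D3(BJ)/def2-SVP on the data set's geometries. On the barrier, the calculation finds that from the hydrogen member to the amino member the barrier in electronic energy at B3LYP-D3/TZVP in the gas phase (above the reactant as the data set optimised it on its own) goes down by 2.6 kcal/mol, from 75.6 kcal/mol to 73.0 kcal/mol.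

Now the saddle points. A word on the measures: charges are IAO charges and bond orders are Wiberg bond orders in the IAO basis, at B3LYP-D3(BJ)/def2-SVP on the data set's geometries. The changed group stands on O4. I take the charge there: the charge on O4 at the transition state of the amino member, -0.51 e, is more positive than that at the transition state of the hydrogen member, -0.76 e.

Next, the two bonds of O4. For the hydrogen member, at the transition state of the hydrogen member, C1-O4 is less advanced than N7-O4. For the amino member, at the transition state of the amino member, N7-O4 is further along than C1-O4.

Then the two bonds of N8, each set against C1-O4. In the hydrogen member, at the transition state of the hydrogen member, N7-N8 is further along than C1-O4, and at the transition state of the hydrogen member, C1-N8 is further along than C1-O4. One more fact belongs to this member: at the transition state of the hydrogen member, N7-O4 is further along than C1-N8. In the amino member, at the transition state of the amino member, C1-O4 is less advanced than N7-N8, and C1-N8 is further along than C1-O4 at the transition state of the amino member.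

Now the distances. The optimised saddle point has lengths of 1.81 Å for N7-N8 and 2.03 Å for C1-O4 and 1.73 Å for C1-N8 and 2.13 Å for N7-O4 at the transition state of the hydrogen member. Its counterpart has lengths of 1.86 Å for N7-N8 and 2.01 Å for C1-O4 and 1.76 Å for C1-N8 and 2.14 Å for N7-O4 at the transition state of the amino member. I go through them one at a time. For the new nitrogen-nitrogen bond, N7-N8 at the transition state of the amino member, 1.86 Å, is longer than that bond at the transition state of the hydrogen member, 1.81 Å. For the rest, the two members are about the same in the C1-O4 distance, the C1-N8 distance, the N7-O4 distance, the charge on N8, the charge on C1 and the charge on N7, all at the transition state.

Where does each saddle point stand between its two sides? Computed, the transition state is central in both members.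

What remains is the product side of each step: the reaction energy in electronic energy at B3LYP-D3/TZVP in the gas phase (between the molecules of the two sides, each as the data set optimised it on its own) for the hydrogen member, -7.2 kcal/mol, is higher than that for the amino member, -10.3 kcal/mol.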